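Student: For this step, `c1ccc([C:5]#[N+:4][S-:9])cc1.C/[CH:3]=[CH:6]/CC#N>>C[C@H:3]1[S:9][N:4]=[C:5](c2ccccc2)[C@@H:6]1CC#N`, how far does the barrier differ from one level of theory to another?

Tutor: Let us begin with the bonds. Two have to be made: C5-C6 and S9-C3. No bond breaks outright. C6-C3, the alkene bond, drops to a single bond, and C5-N4 is drawn as a triple bond on the left and as a double bond in the product.

Now read the partners. C5 bears the phenyl ring and is bonded to N4, which carries the formal positive charge. N4 is bonded to S9, which carries the formal negative charge. On the other molecule, C3 bears the methyl group and C6 the cyanomethyl group. So C5 and S9 are the two ends of the chain, and joining them to C6 and C3 closes a five-membered ring of C3, S9, N4, C5 and C6.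

The step drawn here, read from left to right, is a 1,3-dipolar cycloaddition of a nitrile sulfide to an alkene.

The saddle point and the minima on both sides were optimised at B3LYP-D3(BJ)/def2-SVP, and every other level here is a single point on those geometries. How high is the barrier at the level of the geometry? What do M06-2X/6-311+G(d,p) and PBE0-D3(BJ)/def2-SVP give for this saddle point? And which way does each shift run?

The setting, unless another is named: electronic energy, B3LYP-D3(BJ)/def2-SVP, the gas phase, with a barrier measured from the separated molecules. At the level of the optimisation, the calculation arrives at a barrier of 6.3 kcal/mol at B3LYP-D3(BJ)/def2-SVP in the gas phase, in electronic energy, above the separated molecules. The first single point gives a barrier of 11.0 kcal/mol at M06-2X/6-311+G(d,p)//B3LYP-D3(BJ)/def2-SVP in the gas phase, in electronic energy, above the separated molecules. The second single point comes out with a barrier of 5.9 kcal/mol at PBE0-D3(BJ)/def2-SVP//B3LYP-D3(BJ)/def2-SVP in the gas phase, in electronic energy, above the separated molecules.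

Now the other end of the step, the ring `C[C@H]1SN=C(c2ccccc2)[C@@H]1CC#N` against the two separate reactants. The optimisation level assigns it a -44.4 kcal/mol reaction energy at B3LYP-D3(BJ)/def2-SVP in the gas phase, in electronic energy, between the separate, relaxed molecules of the two sides. For the first single point, the figure is a -47.7 kcal/mol reaction energy at M06-2X/6-311+G(d,p)//B3LYP-D3(BJ)/def2-SVP in the gas phase, in electronic energy, between the separate, relaxed molecules of the two sides. The second single point yields a -53.4 kcal/mol reaction energy at PBE0-D3(BJ)/def2-SVP//B3LYP-D3(BJ)/def2-SVP in the gas phase, in electronic energy, between the separate, relaxed molecules of the two sides.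

Back to the saddle point, and to the shifts, taken in the same order of levels. Going from B3LYP-D3(BJ)/def2-SVP to M06-2X/6-311+G(d,p)//B3LYP-D3(BJ)/def2-SVP, in electronic energy in the gas phase, raises the barrier, counted from the separated molecules, by 4.7 kcal/mol. For the remaining level, going from B3LYP-D3(BJ)/def2-SVP to PBE0-D3(BJ)/def2-SVP//B3LYP-D3(BJ)/def2-SVP, in electronic energy in the gas phase, moves the barrier, counted from the separated molecules, by 0.4 kcal/mol: the two values count as about the same.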